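The forecaster had before it only the drawn structures, the four bonds that change, and the questions asked; it had no energy, no geometry and no frequency. The reactant `[NH2:7][C:5](=O)C[CH2:9][C:3](=O)O` carries a carboxylic acid group at C3 and a primary amide at C5, linked by two methylene groups, of which C9 is the one attached to C3. The products are `O=C1CC1` and `NC(=O)O`. Reading the labelled reaction `O=[C:3](O)[CH2:9]C[C:5](=O)[NH2:7]>>O=[C:5]1C[CH2:9]1.O=[C:3](O)[NH2:7]`, the nitrogen N7 is exchanged between the two carbonyl carbons while C9 goes the opposite way. C5-N7 breaks and C3-N7 forms. C9-C3 breaks and C9-C5 forms, which closes a three-membered ring. The four reacting atoms C9, C3, N7 and C5 make up a ring of four atoms at the transition state.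

The forecaster pictured a tight four-centre arrangement in which N7 and C9 would each be partly bonded to both carbonyl carbons. It reasoned that such an exchange would receive no electronic assistance and that the carbonyl oxygens would not help. The forecaster thought that the three-membered ketone would be a costly product and that the two new bonds would only partly repay the two that are given up. From this it expected a very high barrier, beyond that of an ordinary thermal rearrangement. The forecaster argued that a step so costly in energy should have a transition state resembling the products. Both breaking bonds should then be well stretched. The forecaster expected C9-C3 to be the longer of the two, since it reasoned that a carbon-carbon bond starts out longer and that the methylene must reach across to C5.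

The geometry comes before the energy. For the carbon-carbon bond that is given up, the calculation gives C9-C3 measuring 1.51 Å at the reactant end of the path and C9-C3 measuring 2.44 Å at the transition state. On this length, the forecast of 2.12 Å for C9-C3 was 0.32 Å too short. For the amide bond, the calculation gives C5-N7 measuring 1.36 Å at the reactant end of the path and C5-N7 measuring 1.64 Å at the transition state. On this second length, the forecast of 2.02 Å for C5-N7 was 0.38 Å too long. The two forming bonds complete the four-membered ring: the calculation places C9-C5 measuring 1.94 Å and C3-N7 measuring 1.47 Å. The saddle point has a single imaginary frequency of 483i cm-1, and of the stretching of the four forming and breaking bonds in the imaginary mode, C9-C5 makes up 54%.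

How far each bond has come needs a definition: by bond order is meant the Wiberg bond order in the IAO basis, by charge the IAO charge, at B3LYP-D3(BJ)/def2-SVP. On that scale, C9-C3 has made 80% of its change in bond order at the transition state, and C3-N7 has made 70% of its change in bond order. For the other pair, C5-N7 has made 47% of its change in bond order, and C9-C5 has made 43% of its change in bond order. Over the whole set, on average the four forming and breaking bonds stand at 60% of their change in bond order. On the position of the saddle point along the path, the blind forecast that the transition state would be late holds: this is a late transition state.

There remains the height of the saddle point. As a convention, what follows is electronic energy at ωB97M-V/def2-TZVP on geometries from B3LYP-D3(BJ)/def2-SVP in the gas phase wherever nothing else is named, with each barrier counted from the minimum at the reactant end of the path. For the products, the calculation gives a 45.1 kcal/mol reaction energy in electronic energy between the minima at the two ends of the path at ωB97M-V/def2-TZVP//B3LYP-D3(BJ)/def2-SVP in the gas phase. For the climb itself, the calculation gives a 98.7 kcal/mol barrier in electronic energy above the minimum at the reactant end of the path at ωB97M-V/def2-TZVP//B3LYP-D3(BJ)/def2-SVP in the gas phase. On this height, the blind forecast of 88.0 kcal/mol for the barrier in electronic energy above the minimum at the reactant end of the path at ωB97M-V/def2-TZVP//B3LYP-D3(BJ)/def2-SVP in the gas phase was 10.7 kcal/mol too low.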